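`CCC[C@@H:6]1[CH2:3][c:5]2[cH:2][cH:7][cH:9][cH:1][c:4]21`

On the left, a propyl group and one hydrogen sit on C6, C3 is a methylene with two hydrogens, and C4 and C5 are adjacent carbons of a benzene ring: `CCC[C@@H:6]1[CH2:3][c:5]2[cH:2][cH:7][cH:9][cH:1][c:4]21>>CCC/[CH:6]=[c:4]1/[c:5](=[CH2:3])[cH:2][cH:7][cH:9][cH:1]1`. The step drawn here, read from left to right, is an electrocyclic ring opening of a cyclobutene.

The reactant holds a four-membered ring fused to a benzene ring, and the propyl chain is its one substituent. The fused ring runs C6, C3, C5, C4: C6 is bonded to C3 and C4, C3 is bonded to C5, and C5-C4 is the edge shared with the benzene ring. The benzene ring runs C5, C2, C7, C9, C1, C4, and C2, C7, C9 and C1 each carry one hydrogen. C6 is a stereocentre as drawn, with four different neighbours: the propyl chain, hydrogen, C3 and C4.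

One bond breaks in this step, C6-C3, and the fused ring opens there. No new sigma bond forms. C6-C4 rises to a double bond, and C5-C3 rises to a double bond. Within the six-membered ring, C5-C4, C1-C4, C5-C2 and C7-C9 each drop to a single bond, while C2-C7 and C9-C1 each rise to a double bond.

The product has two new exocyclic double bonds on adjacent ring carbons. C3 is now a terminal methylene on C5. C6 now bears the propyl chain and one hydrogen, and the chain is drawn trans to C5 across the double bond to C4.

Electronic energies in the gas phase, barriers from the reactant at its lowest located minimum; both levels on geometries from B3LYP-D3(BJ)/def2-SVP. This step's barrier is 40.5 kcal/mol at B3LYP/def2-SVP and 40.1 kcal/mol at B3LYP-D3(BJ)/def2-SVP: it moves by -0.4 kcal/mol. In its class, 208 steps computed alike, the same change comes to -0.7 kcal/mol in the median and to between -1.0 kcal/mol and +0.1 kcal/mol in eight of ten: this step lies inside that span. For a next step of this class computed alike: add the class's median to the barrier at B3LYP/def2-SVP and allow for 0.8 kcal/mol: so near the sum came to the barrier at B3LYP-D3(BJ)/def2-SVP in eight of ten or more of these steps. Tried on this step: 39.8 kcal/mol expected, 40.1 kcal/mol found at B3LYP-D3(BJ)/def2-SVP: off by 0.3 kcal/mol, inside the allowance.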